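A: Start from the drawing, `C[O:3][C@:7](C)(N)[CH2:5][C:6]#N`. C7 is a quaternary carbon that carries the methoxy oxygen O3, an amino group, a methyl group and the methylene carbon C5. C5 in turn bears the cyano carbon C6.

B: And the products are `C[C:7](N)=[CH2:5]` and `C[O:3][C:6]#N`. What has to happen to get there?

A: Three changes of connection. C7-O3 breaks, C5-C6 breaks, and O3-C6 forms. In the drawing C7-C5 rises to a double bond. The four atoms O3, C7, C5 and C6 make up the ring of the transition state.

B: What would one say from the structures alone?

A: A forecaster who saw only the structures expected the amino group on C7 to help the methoxy group leave. It reasoned that the nitrogen lone pair would support C7 as the oxygen departs. The forecaster thought the cyano carbon would take up the oxygen poorly until the neighbouring carbon-carbon bond loosened. So it expected C7-O3 to change before O3-C6, and it expected the remaining changes to complete in a second phase of the path.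

B: And the position of the saddle point?

A: The forecaster judged the products to be the poorer side in energy, and it reasoned that this would push the transition state toward them. It also expected a four-membered arrangement to overlap poorly and to be costly, with the amino group giving only partial relief.

B: Then let us walk the path. Conventions, please.

A: Two of them: energies are given in electronic energy at B3LYP-D3(BJ)/def2-SVP in the gas phase, unless something else is named, and a barrier is counted from the minimum at the reactant end of the path. And by bond order is meant the Wiberg bond order in the IAO basis.

B: Where do the three bonds stand near the start of the stretch?

A: Look at the contact between oxygen and the cyano carbon, and at the bond from C7 to oxygen: at 2% of the stretch of the path in which the bonds change the electronic energy at B3LYP-D3(BJ)/def2-SVP in the gas phase is 20.2 kcal/mol above the minimum at the reactant end of the path, with O3-C6 at 2.28 Å (bond order 0.05), C5-C6 at 1.47 Å (1.04), C7-O3 at 1.56 Å (0.80).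

B: How high is the top?

A: The calculation gives a barrier of 55.4 kcal/mol in electronic energy above the minimum at the reactant end of the path at B3LYP-D3(BJ)/def2-SVP in the gas phase. On the same geometries it gives a barrier of 61.7 kcal/mol in electronic energy above the minimum at the reactant end of the path at ωB97M-V/def2-TZVP//B3LYP-D3(BJ)/def2-SVP in the gas phase.

B: And against what was foreseen?

A: On the height: the blind forecast of 52.0 kcal/mol for the barrier in electronic energy above the minimum at the reactant end of the path at B3LYP-D3(BJ)/def2-SVP in the gas phase came out 3.4 kcal/mol too low.

B: Where on the path does that top sit?

A: By the calculation, the transition state lies at 46% of the stretch of the path in which the bonds change. On its position: the blind forecast that the transition state would be late does not hold: judged by how far the bond changes have come, the transition state is central.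

B: Now past the top. What should I look at?

A: The carbon-carbon bond to the cyano group, next to the two oxygen bonds: at 75% of the stretch of the path in which the bonds change the electronic energy at B3LYP-D3(BJ)/def2-SVP in the gas phase is 50.7 kcal/mol above the minimum at the reactant end of the path, with O3-C6 at 1.38 Å (bond order 0.97), C5-C6 at 1.85 Å (0.50), C7-O3 at 2.53 Å (0.04).

B: Which sequence does the calculation settle?

A: As for the carbon-carbon bond, along the path C7-O3 changes before C5-C6. Likewise, along the path C5-C6 lags behind O3-C6. So the forecaster's guess that the cyano carbon would take up the oxygen poorly until C5-C6 loosened does not hold.

B: And the two oxygen bonds against each other?

A: On that pair: the blind forecast that C7-O3 would change before O3-C6 along the path stays open: the calculation does not settle it.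

B: What about the number of phases?

A: On the shape of the path: the forecast that the path would run in two stages does not hold: the path runs in one stage.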